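The structures of `CCC/[C:6](C)=[S+:2]/[O-:5].FC(F)(F)[C:9]#[CH:3]>>CCC[C@@:6]1(C)[S:2][O:5][CH:3]=[C:9]1C(F)(F)F` place a methyl and a propyl group on C6, the carbon joined to S2, and S2 carries O5. In the alkyne, C9 bears the trifluoromethyl group and C3 bears a hydrogen.

The step drawn here, read from left to right, is a 1,3-dipolar cycloaddition of a sulfine (a thiocarbonyl oxide) to an alkyne.

Two bonds form, C6-C9 and O5-C3. C6-S2 drops to a single bond, and C9-C3 drops to a double bond. At the transition state the reacting atoms form a ring of five atoms.

The forecaster reasoned that the trifluoromethyl group would pull electron density out of the triple bond and make the alkyne a good partner for the carbon end of the dipole. It expected the methyl and propyl groups on C6 to add a cost as that carbon goes from planar to tetrahedral. The forecaster judged that the activation of the alkyne would roughly cancel this cost and the lost delocalization of the dipole. It expected two strong sigma bonds in place of an alkyne pi bond and the formal carbon-sulfur double bond to make the step clearly exothermic. The forecaster thought the weak sulfur-oxygen ring bond and the quaternary carbon would trim that gain.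

The height of one saddle point can be quoted in several kinds of energy, and the discussion begins with the bare electronic one. The level is ωB97M-V/def2-TZVP//B3LYP-D3(BJ)/def2-SVP in the gas phase and the energies are given in electronic energy, unless something else is named; a barrier is counted from the separated molecules. The calculation gives a barrier of 19.5 kcal/mol in electronic energy above the separated molecules at ωB97M-V/def2-TZVP//B3LYP-D3(BJ)/def2-SVP in the gas phase. For the height of this saddle point, the blind forecast of 20.0 kcal/mol for the barrier in electronic energy above the separated molecules at ωB97M-V/def2-TZVP//B3LYP-D3(BJ)/def2-SVP in the gas phase was 0.5 kcal/mol too high, which counts as a hit.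

Zero-point energy is the vibrational energy that a molecule retains in its lowest quantum state. With this term, the step has a barrier of 20.6 kcal/mol in electronic energy with zero-point energy above the separated molecules at ωB97M-V/def2-TZVP//B3LYP-D3(BJ)/def2-SVP in the gas phase. The next kind of energy is enthalpy, where the step shows a barrier of 20.1 kcal/mol in enthalpy above the separated molecules at ωB97M-V/def2-TZVP//B3LYP-D3(BJ)/def2-SVP in the gas phase. Going from electronic energy to enthalpy at B3LYP-D3(BJ)/def2-SVP in the gas phase moves the barrier, counted from the separated molecules, by 0.6 kcal/mol, which counts as about the same.

Free energy comes next, and the same saddle point carries a barrier of 33.1 kcal/mol in free energy (harmonic, 1 atm) above the separated molecules at ωB97M-V/def2-TZVP//B3LYP-D3(BJ)/def2-SVP in the gas phase. Going from electronic energy to free energy (harmonic, 1 atm) at B3LYP-D3(BJ)/def2-SVP in the gas phase raises the barrier, counted from the separated molecules, by 13.6 kcal/mol. The treatment of the low modes is the following choice, and it yields a barrier of 33.9 kcal/mol in free energy (low modes after Grimme, 1 atm) above the separated molecules at ωB97M-V/def2-TZVP//B3LYP-D3(BJ)/def2-SVP in the gas phase. The standard state is the remaining choice, which gives a barrier of 31.2 kcal/mol in free energy (harmonic, 1 M) above the separated molecules at ωB97M-V/def2-TZVP//B3LYP-D3(BJ)/def2-SVP in the gas phase. Both choices applied at once give a barrier of 32.0 kcal/mol in free energy (low modes after Grimme, 1 M) above the separated molecules at ωB97M-V/def2-TZVP//B3LYP-D3(BJ)/def2-SVP in the gas phase.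

The step leads to the five-membered ring of the product. The path ends with a reaction energy in electronic energy between the minima at the two ends of the path at ωB97M-V/def2-TZVP//B3LYP-D3(BJ)/def2-SVP in the gas phase that comes to -49.1 kcal/mol. The same path returns a reaction energy in electronic energy between the minima at the two ends of the path at B3LYP-D3(BJ)/def2-SVP in the gas phase that comes to -58.4 kcal/mol. The step also has a reaction energy in electronic energy between the separate, relaxed molecules of the two sides at ωB97M-V/def2-TZVP//B3LYP-D3(BJ)/def2-SVP in the gas phase that comes to -56.1 kcal/mol. The blind forecast of -30.0 kcal/mol for the reaction energy in electronic energy between the separate, relaxed molecules of the two sides at ωB97M-V/def2-TZVP//B3LYP-D3(BJ)/def2-SVP in the gas phase was 26.1 kcal/mol too high.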